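The step as drawn is `C[C:9](=O)[C@H:8](C#N)[CH3:4]>>N#C[CH:8]=[CH2:4].C[CH:9]=O`, with an acetyl group and a cyano group on C8 and a methyl group, C4, next to it. This step is classed by the bonds that change in it: a carbon-hydrogen bond forms, a carbon-carbon bond breaks, a carbon-hydrogen bond breaks and a carbon-carbon single bond becomes a double bond; the other members are steps that start from one molecule, taken from two public data sets and computed anew, that share this pattern. The sorting looks at the changing bonds and at which of them share an atom, at nothing beyond in the molecule; the members hold up to 10 non-hydrogen atoms. The reactant `C[C:9](=O)[C@@H:8]([CH3:4])C#N` is an open-chain ketone that is also a nitrile. C8 is a stereocentre: it carries one hydrogen, the cyano group, the carbonyl carbon C9 and the methyl carbon C4. C9 bears the carbonyl oxygen and a methyl group of its own, and C4 bears three hydrogens, among them H4. H4 is the atom that changes partner: C4-H4 breaks and C9-H4 forms. In the same step C8-C9 breaks, which cuts the chain between the carbonyl carbon and the stereocentre and gives two molecules. At the saddle point the reacting atoms C4, C8, C9 and H4 form a ring of four atoms. One product, `[CH2:4]=[CH:8]C#N`, is acrylonitrile, where C4-C8 is a new double bond, with C4 a methylene end and C8 bearing the cyano group. The other, `C[CH:9]=O`, is acetaldehyde, where C9 now bears the former H4 in the place of C8. Barriers from the minimum at the reactant end of the path, in electronic energy, in the gas phase, on geometries optimised at B3LYP-D3(BJ)/def2-SVP. 76.7 kcal/mol at B3LYP-D3(BJ)/def2-SVP, 82.1 kcal/mol at ωB97M-V/def2-TZVP: this step's barrier moves by +5.4 kcal/mol between the two. Eight of ten of the 309 steps of its class computed alike show a move between +0.1 kcal/mol and +5.4 kcal/mol, with a median of +2.7 kcal/mol: this step lies at the upper edge of that span. The barrier at B3LYP-D3(BJ)/def2-SVP with the class's median added came within 2.7 kcal/mol of the barrier at ωB97M-V/def2-TZVP in eight of ten or more of these steps: allow for as much on a next step of the class. If nothing is added, this step's barrier at B3LYP-D3(BJ)/def2-SVP is 5.4 kcal/mol off the one at ωB97M-V/def2-TZVP; with the median added the sum reads 79.4 kcal/mol and misses by 2.7 kcal/mol: within the allowance. This step is one of the 309 steps counted.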